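`COc1cc[c:2]([NH:4][C:1](/[C:6](=C/C(=O)c2ccc(Cl)cc2)[OH:5])=[O:7])cc1`

The part that moves is the bond C1-N4, here in an enol amide: `COc1cc[c:2]([NH:4][C:1](/[C:6](=C/C(=O)c2ccc(Cl)cc2)[OH:5])=[O:7])cc1`. The step is a turn about the bond from carbon to nitrogen of an N-aryl amide. C1 carries O7 and the enol carbon C6, which bears the hydroxyl oxygen O5, while N4 carries H4 and, through C2, a methoxyphenyl ring. Beyond C6 the chain continues to a ketone on a chlorophenyl ring. OrbMol v2 (a neural network potential) yielded the coordinates and energies. The forecast that follows rests on the drawing and the motion alone.

The forecaster read C1-N4 as a secondary amide bond with partial double-bond character, and reasoned that turning it broke the overlap between the nitrogen lone pair and the carbonyl. It judged the starting form the less favourable arrangement, with H4 on the O7 side pushing the methoxyphenyl ring toward the enol carbon C6, where the ring had to twist or crowd that substituent. It took the final form for the usual arrangement, with C2 beside O7, the ring coplanar with an ortho hydrogen touching O7, and H4 turned toward O5 in a weak contact. It noted that the enol hydrogen stayed chelated to the ketone throughout, that this strong bond counted for little in the difference, and that the contact with O5 put the final form somewhat further down than in a plain anilide. For the barrier it weighed the aryl ring competing for the nitrogen lone pair, partly offset by the electron-rich methoxy group, against the electron-poor enol-acyl carbon, which pushed the barrier up, and it reckoned that starting from the higher minimum shortened the climb. At the top of the barrier it pictured a pyramidal nitrogen with its lone pair out of conjugation with C1, and it took C1-N4 to stretch toward a single-bond length.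

The calculation begins with the arrangement around the axis. In the starting form H4 stands on the side of O7, and in the final form C2 does. The dihedral angle O7-C1-N4-H4 moves from about 0° through 67° at the top of the barrier to about 180°; in the starting form the dihedral angle O7-C1-N4-C2 is about -160°, at the top of the barrier -61°, in the final form about 0°. At the top of the barrier both groups on N4 lean toward O7, one on each face of the carbonyl plane.

The energies come next, each set beside its forecast. Gas-phase electronic energy is meant, measured from the starting form. The computation shows a 16.0 kcal/mol barrier. The path was followed from a single starting conformer. For the barrier the guess was 13.0 kcal/mol, 3.0 kcal/mol too low. The second minimum sits 6.9 kcal/mol below the first, which leaves a barrier of 22.9 kcal/mol for the way back. On end minus start the forecaster named -5.0 kcal/mol, which is 1.9 kcal/mol too high.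

The geometry carries the remaining forecast. C1-N4 passes from 1.36 Å in the starting form to 1.43 Å at the top of the barrier and to 1.35 Å in the final form. On the axis at the saddle point the forecaster named 1.44 Å, which is 0.01 Å too long. In the starting form the angle sum at N4 is 358°, at the top of the barrier about 335°, in the final form 360°. Only one of the two ways over the top was followed. At the top of the barrier C1-O7 is 1.20 Å; it is 1.22 Å in the starting form and 1.22 Å in the final form. In the starting form C1-C6 is 1.51 Å, at the top of the barrier 1.51 Å, in the final form 1.52 Å. H4···O5 reads 3.3 Å at the top of the barrier, against 3.8 Å in the starting form and 2.1 Å in the final form. The group joined through C2-N4 turns as well, and C1-C6 turns as well on the way. The twist about C1-C6 (zero when flat) is about 40° in the starting form, about 5° at the top of the barrier and about 0° in the final form. The potential was built to copy ωB97M-V/def2-TZVPD.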